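The groups on the reacting atoms can be read directly off the drawn reaction, `C[S@+:6]([CH2:8][CH:7]=[CH2:4])[CH-:2]C1OCCO1>>C[S:6][C@H:2](C1OCCO1)[CH2:4][CH:7]=[CH2:8]`. As drawn, from left to right, this step is a [2,3]-sigmatropic rearrangement of an allylic sulfonium or ammonium ylide. In the reactant, C2 carries a formal negative charge, one hydrogen and a dioxolane ring, a five-membered ring with two oxygen atoms; C2 is bonded to the ring carbon that lies between those oxygens. Its neighbour S6 carries a formal positive charge, a methyl group and an allyl chain made up of C8, C7 and C4. C8 is the methylene bonded to S6, and C4 is the methylene end of the C4-C7 double bond. S6 is drawn as a stereocentre in the reactant, and C2 is drawn as one in the product. In this step, C4-C2 forms and C8-S6 breaks. C4-C7 drops to a single bond, and C7-C8 rises to a double bond. The product is a neutral sulfide in which S6 bears the methyl group and C2, C2 bears the new bond to C4, and C8 is a methylene end of the new double bond. In this class one molecule passes through the saddle point; its barriers here are measured from the reactant at its lowest located minimum, at B3LYP-D3(BJ)/def2-SVP, gas phase, on that level's own geometries and harmonic frequencies. The energy that vibrations keep at absolute zero, the zero-point energy, differs between starting point and saddle point: that difference is added to the electronic barrier. A barrier of 1.8 kcal/mol with zero-point energy stands beside this step's electronic barrier of 2.4 kcal/mol: the correction is -0.6 kcal/mol. The median of the corrections over 67 counted steps of this class is -0.9 kcal/mol; between -1.5 kcal/mol and -0.6 kcal/mol lie four of five; the step told here lies at the upper end of that range. With only the electronic barrier of a further step in hand: take off 0.9 kcal/mol, keep 0.6 kcal/mol as margin; at least four of five counted steps lay inside. Here: 1.5 kcal/mol with the median correction, 1.8 kcal/mol by the calculation: 0.3 kcal/mol apart, inside the margin.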